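When I quote "the barrier" of a reaction step, which number do I mean?

That is a good question, and we can begin with the structures, before any number comes in. Here is the step: `FC[C:1]#[CH:4].C1CO[BH:2]O1>>FC[C:1](=[CH2:4])[B:2]1OCCO1`. On the left, C1 carries a fluoromethyl group and is triply bonded to C4, and C4 carries a hydrogen of its own. The other partner is a five-membered ring of boron, two oxygens and two carbons. B2 has both ring oxygens bonded to it and also carries H2. On the right, B2 is bonded to C1 and the former H2 is bonded to C4. C1-B2 forms, C4-H2 forms and B2-H2 breaks, while C1-C4 is drawn triple on one side and double on the other.

As drawn, from left to right, this step is a hydroboration of an alkyne by a free monomeric borane, boron and hydrogen adding to one side over four centres.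

So what is open? How high does the saddle point of this step stand, and how far does that height move with the kind of energy and with the level of theory?

One convention has to come in now: energies are given in electronic energy at ωB97M-V/def2-TZVP//B3LYP-D3(BJ)/def2-SVP in the gas phase and a barrier is counted from the separated molecules, unless something else is named. On that convention, the step has a 32.6 kcal/mol barrier at ωB97M-V/def2-TZVP//B3LYP-D3(BJ)/def2-SVP in the gas phase, in electronic energy, above the separated molecules.

Now let us walk through the kinds of energy, one at a time. Zero-point energy comes in, and the calculation arrives at a 32.7 kcal/mol barrier at ωB97M-V/def2-TZVP//B3LYP-D3(BJ)/def2-SVP in the gas phase, in electronic energy with zero-point energy, above the separated molecules. Enthalpy is the next kind, and there the step shows a 32.2 kcal/mol barrier at ωB97M-V/def2-TZVP//B3LYP-D3(BJ)/def2-SVP in the gas phase, in enthalpy, above the separated molecules. Free energy comes next, and the harmonic treatment yields a 44.7 kcal/mol barrier at ωB97M-V/def2-TZVP//B3LYP-D3(BJ)/def2-SVP in the gas phase, in free energy (harmonic, 1 atm), above the separated molecules. Seen as a shift, the barrier, counted from the separated molecules, rises by 12.1 kcal/mol when free energy (harmonic, 1 atm) takes the place of electronic energy at B3LYP-D3(BJ)/def2-SVP in the gas phase.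

The treatment of low modes after Grimme gives each vibration an entropy between that of a harmonic oscillator and that of a free rotor, the softer the vibration the closer to the rotor, while zero-point energy and enthalpy stay harmonic. With that treatment, the saddle point carries a 44.8 kcal/mol barrier at ωB97M-V/def2-TZVP//B3LYP-D3(BJ)/def2-SVP in the gas phase, in free energy (low modes after Grimme, 1 atm), above the separated molecules.

The standard state is the remaining choice. Changing it, the harmonic treatment gives a 42.8 kcal/mol barrier at ωB97M-V/def2-TZVP//B3LYP-D3(BJ)/def2-SVP in the gas phase, in free energy (harmonic, 1 M), above the separated molecules. On that same standard state, the low-mode treatment gives a 42.9 kcal/mol barrier at ωB97M-V/def2-TZVP//B3LYP-D3(BJ)/def2-SVP in the gas phase, in free energy (low modes after Grimme, 1 M), above the separated molecules.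

Now keep the geometries and change the level. The barrier in electronic energy above the separated molecules in the gas phase, always with the saddle point and the minima on both sides as optimised at B3LYP-D3(BJ)/def2-SVP, comes to 29.7 kcal/mol at B3LYP-D3(BJ)/def2-SVP, 32.9 kcal/mol at M06-2X/def2-TZVP, 28.2 kcal/mol at ωB97X-D/def2-SVP and 32.6 kcal/mol at ωB97M-V/def2-TZVP. Here is the first shift: with B3LYP-D3(BJ)/def2-SVP as the reference, M06-2X/def2-TZVP//B3LYP-D3(BJ)/def2-SVP gives a barrier, counted from the separated molecules, that is 3.2 kcal/mol higher, in electronic energy in the gas phase. Here is the second: with B3LYP-D3(BJ)/def2-SVP as the reference, ωB97X-D/def2-SVP//B3LYP-D3(BJ)/def2-SVP gives a barrier, counted from the separated molecules, that is 1.5 kcal/mol lower, in electronic energy in the gas phase.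

Where does the path end? The step has a -48.1 kcal/mol reaction energy at ωB97M-V/def2-TZVP//B3LYP-D3(BJ)/def2-SVP in the gas phase, in electronic energy, between the minima at the two ends of the path. The path shows a -50.3 kcal/mol reaction energy at B3LYP-D3(BJ)/def2-SVP in the gas phase, in electronic energy, between the minima at the two ends of the path.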